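Reading the drawing first: `CO[B:1](OC)[CH2:2][C:6]#[C:8]C(F)(F)F.[CH2:9]=[O:7]>>CO[B:1](OC)[O:7][CH2:9][C:8](C(F)(F)F)=[C:6]=[CH2:2]`. B1 carries two methoxy groups and the methylene C2. C2 sits on C6, C6 is triple-bonded to C8, and C8 bears the trifluoromethyl group. The other partner is formaldehyde, with C9 double-bonded to O7. Drawn changes: C8-C9 forms, B1-O7 forms, C2-B1 breaks. C6-C2 rises to a double bond, C6-C8 drops from a triple to a double bond and O7-C9 drops to a single bond.

As drawn, from left to right, this step is a propargylboration of an aldehyde, in which the far end of the triple bond takes the carbonyl carbon over a ring of six.

Now the forecast from structures alone. The main cost should be reorganizing the pi system and pyramidalizing boron before the boron-oxygen bond pays for it. The forecaster reasoned that the two methoxy groups would weaken the Lewis acidity of B1 and loosen its grip on O7. It reasoned that the trifluoromethyl group would make C8 a poorer donor toward C9, which should push the barrier up as well. The forecaster judged formaldehyde highly electrophilic, which should keep the barrier in check. For the reaction energy, the forecaster argued that swapping a weak boron-carbon bond and the carbonyl pi bond for a strong boron-oxygen bond and a new carbon-carbon bond should be strongly downhill. Turning the alkyne into an allene should take some of that back, and the trifluoromethyl group should do little either way.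

Convention for these notes: the level is ωB97M-V/def2-TZVP//B3LYP-D3(BJ)/def2-SVP in the gas phase and the energies are given in electronic energy, unless something else is named; a barrier is counted from the separated molecules. The climb to the saddle point comes out as a 5.1 kcal/mol barrier in electronic energy above the separated molecules at ωB97M-V/def2-TZVP//B3LYP-D3(BJ)/def2-SVP in the gas phase. On the barrier, the blind forecast of 14.0 kcal/mol for the barrier in electronic energy above the separated molecules at ωB97M-V/def2-TZVP//B3LYP-D3(BJ)/def2-SVP in the gas phase was 8.9 kcal/mol too high.

Now walk through the kinds of energy. Zero-point energy brings a 7.0 kcal/mol barrier in electronic energy with zero-point energy above the separated molecules at ωB97M-V/def2-TZVP//B3LYP-D3(BJ)/def2-SVP in the gas phase. Enthalpy comes next, with a 5.7 kcal/mol barrier in enthalpy above the separated molecules at ωB97M-V/def2-TZVP//B3LYP-D3(BJ)/def2-SVP in the gas phase. The step to free energy gives a 19.4 kcal/mol barrier in free energy (harmonic, 1 atm) above the separated molecules at ωB97M-V/def2-TZVP//B3LYP-D3(BJ)/def2-SVP in the gas phase. Treating the low modes separately leaves a 19.4 kcal/mol barrier in free energy (low modes after Grimme, 1 atm) above the separated molecules at ωB97M-V/def2-TZVP//B3LYP-D3(BJ)/def2-SVP in the gas phase. For dissolved molecules, the standard state of a free energy is a reference concentration, where a gas is referred to a pressure. Changing that reference yields a 17.5 kcal/mol barrier in free energy (low modes after Grimme, 1 M) above the separated molecules at ωB97M-V/def2-TZVP//B3LYP-D3(BJ)/def2-SVP in the gas phase.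

Keep the zeros straight: the two partners also form a complex, and that minimum is a starting point of its own. Counted from there, the calculation has a 12.0 kcal/mol barrier in electronic energy above the complex of the two partners at ωB97M-V/def2-TZVP//B3LYP-D3(BJ)/def2-SVP in the gas phase. The free-energy count from that zero comes to a 14.8 kcal/mol barrier in free energy (low modes after Grimme, 1 M) above the complex of the two partners at ωB97M-V/def2-TZVP//B3LYP-D3(BJ)/def2-SVP in the gas phase. Now the gap between the two zeros. Counted from the complex of the two partners the barrier in electronic energy at B3LYP-D3(BJ)/def2-SVP in the gas phase is 9.0 kcal/mol higher than counted from the separated molecules. Keep basis-set superposition in mind: with a double-zeta basis, partners that sit close use each other's basis functions, so the complex and the saddle point both come out a few kcal/mol too low relative to the separated molecules.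

Last, where the step leads. The step ends with a reaction energy in electronic energy between the separate, relaxed molecules of the two sides at ωB97M-V/def2-TZVP//B3LYP-D3(BJ)/def2-SVP in the gas phase that comes to -52.2 kcal/mol. The blind forecast of -24.0 kcal/mol for the reaction energy in electronic energy between the separate, relaxed molecules of the two sides at ωB97M-V/def2-TZVP//B3LYP-D3(BJ)/def2-SVP in the gas phase was 28.2 kcal/mol too high. The path ends with a reaction energy in electronic energy between the minima at the two ends of the path at ωB97M-V/def2-TZVP//B3LYP-D3(BJ)/def2-SVP in the gas phase that comes to -45.3 kcal/mol. The calculation also has a reaction energy in electronic energy between the minima at the two ends of the path at B3LYP-D3(BJ)/def2-SVP in the gas phase that comes to -46.0 kcal/mol.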